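The bonds to be made and broken stand in the drawn reaction, `COC(=O)[C@@H:5]([CH3:2])[O:9][C:4](SC)=[S:7]>>COC(=O)[CH:5]=[CH2:2].CS[C:4](=[O:9])[SH:7]`: H2-S7 forms, while H2-C2 and C5-O9 break. Three further bonds change in order without being made or broken. C2-C5 rises to a double bond, O9-C4 rises to a double bond, and C4-S7 drops to a single bond. In the reactant `COC(=O)[C@@H:5]([CH3:2])[O:9][C:4](=[S:7])SC`, C5 carries the ester group, the methyl carbon C2, one hydrogen and O9. O9 links C5 to C4, the thiocarbonyl carbon, which also carries the methylthio group, and S7 is the sulfur doubly bonded to C4. H2 is one of the three hydrogens on C2. The reacting atoms lie along a chain from H2 through C2, C5, O9 and C4 to S7, and the two ends of that chain are the hydrogen that has to leave and the sulfur that has to take it up. At the saddle point these reacting atoms form a ring of six atoms, with the ester carbonyl group s-cis to the forming C2-C5 double bond. One molecule goes in and two come out: the alkene `[CH2:2]=[CH:5]C(=O)OC`, in which C5 and C2 are joined by the double bond and the ester group remains in place, and `CS[C:4](=[O:9])[SH:7]`, in which C4 bears a double bond to O9, the sulfur S7 with the former H2 on it, and the methylthio group. The ester group and the methylthio group carry no labels, and their bonds stand unchanged on both sides.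

Each number in a solvent rests on single points at the gas-phase geometries, in electronic energy at B3LYP-D3(BJ)/def2-SVP, and is set against the gas phase; the barrier is counted from the minimum at the reactant end of the path; up to 0.5 kcal/mol counts as about the same. For this elimination the calculation finds a barrier of 36.6 kcal/mol in the gas phase. In the conductor-like model acetonitrile lowers the barrier by 1.2 kcal/mol and toluene lowers it by 0.7 kcal/mol. In SMD acetonitrile lowers the barrier by 1.0 kcal/mol and toluene lowers it by 0.5 kcal/mol: the second counts as about the same as in the gas phase. For each solvent the two continuum models, the conductor-like one and SMD, give barriers within 0.5 kcal/mol of each other. The charges are IAO charges. The named atoms are, as drawn, the methyl carbon C2, the ester-bearing carbon C5, the thiocarbonyl carbon C4, the oxygen O9 between C5 and C4, the sulfur S7 and the hydrogen H2, and the bonds that change at them are H2-S7, H2-C2, C5-O9, C2-C5, O9-C4 and C4-S7. Signs aside, the named atoms bear 0.16 e more charge at the transition state than at the reactant end of the path. In every 100 steps computed alike whose named atoms bear over 0.10 e more charge, signs aside, at the transition state, acetonitrile in the conductor-like model lowers the barrier in 64, raises it in 16 and leaves it about the same in 20: this step belongs to the 64 with the lower barrier; in SMD acetonitrile lowers this step's barrier.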